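`COC(=O)C[C:6]#[N+:4][S-:2].CS[C:7](C)=[CH2:9]`

In the nitrile sulfide, C6 carries a methylene group attached to the methyl ester group, and N4, with the formal positive charge, stands between C6 and the terminal S2, with the formal negative charge. In the alkene, C7 bears a methyl group and a methylthio group, and its partner C9 is a bare methylene end. The step as drawn is `COC(=O)C[C:6]#[N+:4][S-:2].CS[C:7](C)=[CH2:9]>>COC(=O)C[C:6]1=[N:4][S:2][CH2:9][C@:7]1(C)SC`. As drawn, from left to right, this step is a 1,3-dipolar cycloaddition of a nitrile sulfide to an alkene. Two bonds form, C6-C7 and S2-C9, and the drawn product holds a five-membered ring of C6, N4, S2, C9 and C7. C7-C9 drops to a single bond, and C6-N4 is drawn triple on the left and double on the right. In the product, C7 keeps its methyl and methylthio groups as a ring carbon.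

The saddle point and the minima on both sides were optimised at B3LYP-D3(BJ)/def2-SVP in the gas phase, and every other level named here is a single point on those structures. How high is the barrier for joining these two molecules, what energy separates the two sides, and how far do these numbers differ from level to level? The level is B3LYP-D3(BJ)/def2-SVP in the gas phase and the energies are given in electronic energy, unless something else is named; a barrier is counted from the separated molecules. The calculation gives a barrier of 5.3 kcal/mol in electronic energy above the separated molecules at B3LYP-D3(BJ)/def2-SVP in the gas phase. Between the two sides stands a reaction energy of -48.1 kcal/mol in electronic energy between the separate, relaxed molecules of the two sides at B3LYP-D3(BJ)/def2-SVP in the gas phase.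

What do these numbers become with a change of basis set alone? Single points on the same structures yield a barrier of 6.0 kcal/mol in electronic energy above the separated molecules at B3LYP-D3(BJ)/6-31G(d)//B3LYP-D3(BJ)/def2-SVP in the gas phase. For the two sides they yield a reaction energy of -47.8 kcal/mol in electronic energy between the separate, relaxed molecules of the two sides at B3LYP-D3(BJ)/6-31G(d)//B3LYP-D3(BJ)/def2-SVP in the gas phase. Set against B3LYP-D3(BJ)/def2-SVP, B3LYP-D3(BJ)/6-31G(d)//B3LYP-D3(BJ)/def2-SVP moves the barrier, counted from the separated molecules, by 0.7 kcal/mol, which counts as about the same, both in electronic energy in the gas phase.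

What do they become when functional and basis set are both exchanged? The single point on the saddle point comes to a barrier of 14.3 kcal/mol in electronic energy above the separated molecules at ωB97X-D/def2-TZVP//B3LYP-D3(BJ)/def2-SVP in the gas phase. The two sides are separated by a reaction energy of -47.8 kcal/mol in electronic energy between the separate, relaxed molecules of the two sides at ωB97X-D/def2-TZVP//B3LYP-D3(BJ)/def2-SVP in the gas phase. Set against B3LYP-D3(BJ)/def2-SVP, ωB97X-D/def2-TZVP//B3LYP-D3(BJ)/def2-SVP raises the barrier, counted from the separated molecules, by 9.1 kcal/mol, both in electronic energy in the gas phase.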